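Exam question: trace the reaction `c1ccc([N+:1](=[CH2:8])[O-:5])cc1.c1coc([C:6]#[CH:9])c1>>c1ccc([N:1]2[CH2:8][C:6](c3ccco3)=[CH:9][O:5]2)cc1` along its path, and state how high its barrier is and where its transition state lies.

Answer. Two bonds have to be made, C8-C6 and O5-C9, and as drawn no bond has to be broken outright. C8-N1 is a double bond in the nitrone and drops to a single bond in the product. C6-C9 is a triple bond in the alkyne and a double bond in the product. N1-O5 is drawn single on both sides.

In the nitrone, N1 carries a formal positive charge and the phenyl ring, O5 carries a formal negative charge, and C8 is a methylene end. In the alkyne, C6 bears the furan ring and C9 is the terminal carbon with its one hydrogen. The product carries neither formal charge. Its new ring has five atoms, in the sequence N1, C8, C6, C9, O5. The nitrone brings three of them, C8, N1 and O5, and the alkyne brings two, C6 and C9. The phenyl ring stays on N1, the furan ring stays on C6, C8 keeps its two hydrogens and C9 keeps its one.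

The step drawn here, read from left to right, is a 1,3-dipolar cycloaddition of a nitrone to an alkyne.

The drawing leaves open the height of the barrier, the place of the transition state on the path and the energy of the step. Charges are IAO charges and bond orders are Wiberg bond orders in the IAO basis. Energies are given in electronic energy at B3LYP-D3(BJ)/def2-SVP in the gas phase and a barrier is counted from the complex of the two partners, unless something else is named.

The distances to follow are those from C8 to C6 and from O5 to C9, each beside its bond order. 2% of the way along the stretch of the path in which the bonds change, the electronic energy at B3LYP-D3(BJ)/def2-SVP in the gas phase lies 4.4 kcal/mol above the complex of the two partners; C8-C6 measures 2.78 Å (bond order 0.05), O5-C9 measures 2.52 Å (0.07).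

How high is the barrier on this path? The calculation gives a barrier of 10.7 kcal/mol at B3LYP-D3(BJ)/def2-SVP in the gas phase, in electronic energy, above the complex of the two partners. Beside it stands a barrier of 14.2 kcal/mol at ωB97M-V/def2-TZVP//B3LYP-D3(BJ)/def2-SVP in the gas phase, in electronic energy, above the complex of the two partners.

Where does the transition state lie? The transition state is reached at 43% of the stretch of the path in which the bonds change.

Is that transition state early or late? Early or late is judged here by the bond orders: on average the two forming bonds have come 29% of their way at the transition state (early under 40%, late over 60%), which makes it early; the place on the way, in per cent of the stretch, is a second measure.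

The path has a single stage.

Again the atoms to read are C8 and C6, O5 and C9. 98% of the way along the stretch of the path in which the bonds change, the electronic energy at B3LYP-D3(BJ)/def2-SVP in the gas phase lies 37.6 kcal/mol below the complex of the two partners; C8-C6 measures 1.58 Å (bond order 0.95), O5-C9 measures 1.43 Å (1.00). The point at 98% of that stretch is not the path's end: its energy stands 10.7 kcal/mol above the minimum at the product end of the path. The step has a -48.3 kcal/mol reaction energy at B3LYP-D3(BJ)/def2-SVP in the gas phase, in electronic energy, between the minima at the two ends of the path.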